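How do I read this step from its structures, and what does its barrier tell me about a next step of the same class?

Begin with the bonds that have to be made and broken in `CC(=O)c1ccc([Se@@:8](=[O:4])[CH:7](C)[CH3:3])cc1>>CC(=O)c1ccc([Se:8][OH:4])cc1.C[CH:7]=[CH2:3]`: H3-O4 forms, H3-C3 breaks and C7-Se8 breaks. The step drawn here, read from left to right, is a selenoxide syn elimination.

Now take the reactant, `CC(=O)c1ccc([Se@@:8](=[O:4])[CH:7](C)[CH3:3])cc1`, piece by piece. Its selenium atom, Se8, is drawn as a stereocentre and carries three groups: the oxygen O4 through a double bond, a benzene ring, and an isopropyl group attached through its central carbon, C7. The ring has an acetyl group para to Se8. C7 bears one hydrogen and two methyl groups. C3 is the carbon of one of those methyl groups, and H3 is one of its three hydrogens.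

The step gives two products. One is propene, `[CH2:3]=[CH:7]C`, in which C3-C7 rises to a double bond. The other is `CC(=O)c1ccc([Se:8][OH:4])cc1`, in which O4 now bears the former H3 and is singly bonded to Se8, while Se8 has the ring as its only other partner.

Barriers from the reactant at its lowest located minimum, in electronic energy, in the gas phase, on geometries optimised at B3LYP-D3(BJ)/def2-SVP. This step's barrier reads 17.1 kcal/mol at B3LYP-D3(BJ)/def2-SVP and 19.8 kcal/mol at B3LYP-D3(BJ)/def2-TZVP, a move by +2.7 kcal/mol. Its class, 151 steps computed alike, has a median of +2.6 kcal/mol for that change, with eight of ten from +1.6 kcal/mol to +3.2 kcal/mol: this step lies inside that span. For a next step of this class computed alike, add the class's median to its barrier at B3LYP-D3(BJ)/def2-SVP and allow 1.0 kcal/mol either way for the barrier at B3LYP-D3(BJ)/def2-TZVP: in eight of ten cases or more a counted step stayed within the allowance. By themselves this step's two barriers differ by 2.7 kcal/mol; counting the median in, the sum is 19.7 kcal/mol, the distance 0.1 kcal/mol: within the allowance. The 151 steps counted include this step.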